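`C/[N:4]=[N+:7](\C)[N-:8]C(=O)CC#N.C[C:6]#[CH:2]>>C[N:4]1[N:7](C)[N:8](C(=O)CC#N)[C:6](C)=[CH:2]1`

`C/[N:4]=[N+:7](\C)[N-:8]C(=O)C(F)F.C[C:6]#[CH:2]>>C[N:4]1[N:7](C)[N:8](C(=O)C(F)F)[C:6](C)=[CH:2]1`

The two reactions shown share their class: either one, taken from left to right as drawn, is a 1,3-dipolar cycloaddition of an azimine to an alkyne.

The cyanomethyl member and the difluoromethyl member share the alkyne and the azimine's three nitrogens N4, N7 and N8, with a methyl group on N4, a methyl group on N7 and an acyl group on N8. On the left-hand side of each reaction stand two molecules: the open-chain azimine, drawn with a double bond N4-N7, a formal positive charge on N7 and a formal negative charge on N8; and the alkyne, whose triple bond C2-C6 joins the terminal carbon C2 to C6, the carbon that bears a methyl group. On the right-hand side stands one molecule, a five-membered ring of N4, N7, N8, C6 and C2, drawn uncharged. The right-hand side has two bonds that the left-hand side lacks, N4-C2 and N8-C6. N4-N7 drops to a single bond, and C2-C6 is drawn as a double bond in the ring. Each bonded pair of atoms on the left remains bonded on the right. The one group that changes is the substituent on the carbonyl carbon attached to N8: cyanomethyl in the cyanomethyl member, difluoromethyl in the difluoromethyl member. On each side it stands one atom removed from N8, with the carbonyl carbon between them; N8 is the end nitrogen of the azimine on the left-hand side and a ring nitrogen on the right-hand side.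

Right-hand side less left-hand side, taken between the separate, relaxed molecules of the two sides: that is either member's reaction energy; the level B3LYP-D3(BJ)/def2-SVP and electronic energy are common to the four reaction energies; the four numbers rest on the structures optimised in the gas phase; lower means further towards the negative; at 1.0 kcal/mol or less apart, two reaction energies are too close to call.

The reaction energies in the gas phase are -61.9 kcal/mol (the cyanomethyl member) and -65.4 kcal/mol (the difluoromethyl member), so that the difluoromethyl member lies 3.5 kcal/mol lower.

In a conductor-like polarizable continuum model of acetonitrile, -55.5 kcal/mol is computed as the reaction energy of the cyanomethyl member, -55.7 kcal/mol as that of the difluoromethyl member; the two differ by 0.2 kcal/mol: too close to call.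

The difference, the difluoromethyl member's reaction energy less the cyanomethyl member's, is itself a reaction energy: that of a formal exchange, the difluoromethyl member's reaction run forwards and the cyanomethyl member's run backwards.

As the medium changes, the cyanomethyl member's reaction energy shifts by +6.4 kcal/mol, the difluoromethyl member's by +9.7 kcal/mol; that takes the difference from -3.5 kcal/mol to -0.2 kcal/mol: a change of 3.3 kcal/mol.

Within the class (570 counted pairs from 377 reactions), the median shift of a reaction energy is 6.7 kcal/mol in size, the median change of a difference 1.4 kcal/mol; eight in ten differences change by 3.1 kcal/mol or less; of 447 pairs with a lower member in the gas phase, that member is still the lower in the conductor-like model of acetonitrile in 399, the other one in 4, and the call is too close in 44; this pair was itself counted.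

Given a further pair from this class, take the difference as it stands in the gas phase and use that value in the conductor-like model of acetonitrile: eight pairs out of ten stay within 3.1 kcal/mol; the ranking is kept in 399 of 447 ranked pairs; one reaction energy alone shifts by 6.7 kcal/mol in the median, at least double the 1.4 kcal/mol of a difference; the 3.1 kcal/mol reflects how the differences scatter, not how accurate the continuum model is.

Carried over unchanged, this pair's difference would be off by 3.3 kcal/mol, outside the 3.1 kcal/mol allowed; the difluoromethyl member lies lower in the gas phase, while in the conductor-like model of acetonitrile no lower member can be named.

How often such an estimate holds was counted on some computed cases of the class; for further cases it may hold less often.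

With the geometries unchanged, a better level, ωB97M-V/def2-TZVP, gives gas-phase reaction energies of -60.6 kcal/mol for the cyanomethyl member and -62.0 kcal/mol for the difluoromethyl member. In acetonitrile, by the same solvent shifts as above, they become -54.2 kcal/mol for the cyanomethyl member and -52.3 kcal/mol for the difluoromethyl member, so there the cyanomethyl member has the lower reaction energy.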